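Notes to self on this cycloaddition, forecast first, calculation second. The forecaster thought of a dipole closing onto a carbon-carbon double bond in one concerted move. Partner A is `C/[N:2]=[N+:9](/C)[O-:6]`, which bears N2, O6 and N9, and partner B is `[CH2:7]=[CH:5]OC`, which bears C5 and C7. In partner A, N2 and N9 each carry a methyl group, and O6 is bonded to N9. In partner B, the methoxy group stands on C5, and C7 is the methylene end. N2-C5 and O6-C7 are the two bonds that form, and N2, N9, O6, C7 and C5 close into a ring of five atoms.

The forecaster reasoned that the methoxy group on C5 would be the controlling substituent. It reasoned that this group would raise the occupied orbital of the alkene and concentrate its density on C7. The forecaster judged that oxygen and C7 would both be rich in electrons, and that neither new bond would have a strongly polarised donor-acceptor pairing. The forecaster expected a fairly synchronous transition state. It argued that O6-C7 should be somewhat further along, since oxygen would be a small, hard end. It expected N2-C5 to stay the longer bond, with the methoxy group on C5 in the way.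

For the barrier, the forecaster thought the dipole weak. It expected an orbital gap to the alkene that would cost energy. The forecaster expected the methyl groups on both nitrogens to add further cost. It reasoned that forming two sigma bonds should keep the step within reach. The forecaster concluded that bond formation would be partial, and that the transition state would stand central between reactants and product.

On to the calculation, one item at a time, geometry to begin with. The optimised transition state has N2-C5 measuring 2.06 Å at the transition state. The forecast of 2.28 Å for N2-C5 came out 0.22 Å too long. The other new bond comes out with O6-C7 measuring 1.98 Å. The forecast of 2.08 Å for O6-C7 came out 0.10 Å too long, which counts as a hit. The finished ring has N2-C5 measuring 1.47 Å at the product end of the path and O6-C7 measuring 1.42 Å.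

A definition is needed for the next part: by bond order is meant the Wiberg bond order in the IAO basis, by charge the IAO charge, at B3LYP-D3(BJ)/def2-SVP. In the computed structure, the bond order of N2-C5 at the transition state, 0.43, and that of O6-C7, 0.45, are about the same. The remaining reacting bonds show an N2-N9 bond order of 1.26 at the transition state, a C5-C7 bond order of 1.39 and an N9-O6 bond order of 1.21. The two forming bonds have made 45% of their change in bond order on average. Along the path O6-C7 and N2-C5 change together, and the path has a single stage. Now the look of the transition state: the blind forecast that the transition state would be central holds: this is a central transition state. On charge, partner B has given up 0.12 e of charge at the transition state, and partner A has taken up 0.12 e of charge at the transition state.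

Then the energy side. The level is ωB97M-V/def2-TZVP//B3LYP-D3(BJ)/def2-SVP in the gas phase and the energies are given in electronic energy, unless something else is named; a barrier is counted from the separated molecules. Distortion is the place to start: the electronic distortion energy of partner B at B3LYP-D3(BJ)/def2-SVP in the gas phase, 14.7 kcal/mol, is smaller than that of partner A, 29.3 kcal/mol. Against that stands an electronic interaction energy of -19.6 kcal/mol between the two distorted partners at the transition state at B3LYP-D3(BJ)/def2-SVP in the gas phase. Over the whole step the calculation has a reaction energy in electronic energy between the separate, relaxed molecules of the two sides at ωB97M-V/def2-TZVP//B3LYP-D3(BJ)/def2-SVP in the gas phase that comes to -17.5 kcal/mol. Now the climb itself. The barrier in electronic energy above the separated molecules in the gas phase, always with the saddle point and the minima on both sides as optimised at B3LYP-D3(BJ)/def2-SVP, comes to 24.3 kcal/mol at B3LYP-D3(BJ)/def2-SVP, 29.5 kcal/mol at B3LYP-D3(BJ)/def2-TZVP, 25.3 kcal/mol at M06-2X/6-31G(d), 30.9 kcal/mol at M06-2X/def2-TZVP and 30.3 kcal/mol at ωB97M-V/def2-TZVP. The blind forecast of 22.0 kcal/mol for the barrier in electronic energy above the separated molecules at ωB97M-V/def2-TZVP//B3LYP-D3(BJ)/def2-SVP in the gas phase came out 8.3 kcal/mol too low.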